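`CNC(C)(C)[NH:5][CH:9]=O.C[CH3:1]`

Bonds to make: C1-C9 and N5-H1; bonds to break: H1-C1 and N5-C9; the reaction as drawn is `CNC(C)(C)[NH:5][CH:9]=O.C[CH3:1]>>C[CH2:1][CH:9]=O.CNC(C)(C)[NH2:5]`. In this step, as in every member of its class, a carbon-carbon bond forms, a hydrogen-nitrogen bond forms, a carbon-hydrogen bond breaks and a carbon-nitrogen bond breaks; the members are steps that start from two molecules, all from a public data set and recomputed here. The class takes in which changing bonds share an atom and leaves out all else in a structure; in size the members go up to 10 non-hydrogen atoms. Two molecules go in, two come out, and none of them carries a formal charge. One starting molecule is a formamide. C9 is its formyl carbon, with a double bond to oxygen, one hydrogen and a single bond to N5. N5 has one hydrogen of its own, and its remaining neighbour is a saturated carbon that also holds two methyl groups and the nitrogen of a methylamino group. The other starting molecule is ethane. C1 is one of its two carbons, with a methyl group and three hydrogens, and H1 is one of those three. C1 has no heteroatom on it: its neighbours are carbon and hydrogen alone. C9 has two heteroatoms on it, the oxygen and N5. Now the changes. H1-C1 breaks and N5-H1 forms, which gives N5 two hydrogens and turns it into the nitrogen of a primary amine on that saturated carbon. N5-C9 breaks and C1-C9 forms, which gives C1 the formyl carbon as a new neighbour beside its methyl group and two remaining hydrogens, and that product is propanal. At the saddle point the reacting atoms C1, H1, N5 and C9 form a ring of four atoms. B3LYP-D3(BJ)/def2-SVP for energies, geometries and harmonic frequencies alike, ideal gases at 298.15 K and 1 atm each; in this class two molecules meet at the saddle point, and barriers count from the separated molecules. Three terms lead from the electronic barrier to the free energy of activation: zero-point energy, thermal enthalpy, and minus the temperature times the entropy, each as a change. In electronic energy the barrier is 78.2 kcal/mol, in free energy 87.0 kcal/mol: this step's correction comes to +8.8 kcal/mol. +11.6 kcal/mol is the entropy term by itself: where two molecules moved and turned freely, one unit does so at the saddle point, and the rest has become vibration. 130 steps of the class are counted: their median correction is +9.7 kcal/mol, and four of five run from +8.3 kcal/mol to +11.2 kcal/mol; this step's correction lies inside that range. A margin of 1.5 kcal/mol around the electronic barrier plus 9.7 kcal/mol took in at least four in five of these steps: keep it for a further step. Applied here the rule yields 87.9 kcal/mol, the calculation 87.0 kcal/mol; that leaves 0.9 kcal/mol, which is inside the margin.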